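The step as drawn is `C/[C:3](=[N:2]\c1cc(F)cc(F)c1)[O:8][c:5]1ccccc1>>C[C:3]([N:2](c1cc(F)cc(F)c1)[c:5]1ccccc1)=[O:8]`. The step drawn here, read from left to right, is a Chapman rearrangement.

What sits at the reacting atoms? C3 carries a methyl group, a double bond to N2 and a single bond to O8, and it bears no hydrogen. The reactant is an imidate. Beyond C3, N2 carries a phenyl ring with two fluorine atoms, each of them meta to the ring carbon bonded to N2. Beyond C3, O8 carries C5, a carbon of a phenyl ring that has no substituent other than O8.

How many molecules take part? One. The reactant and the product are isomers, both are neutral, and the drawn structures show no formal charge on either side. No hydrogen changes its place.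

Which group changes its place? The phenyl ring that holds C5 is the one. It stands on O8 on the left of the arrow and on N2 on the right, bonded through C5 on both sides. The chain of O8, C3 and N2 stays connected, and the methyl group stays on C3. The fluorinated ring stays on N2.

Which bonds change? C5-O8 breaks and C5-N2 forms. In the same step, C3-N2 drops to a single bond and O8-C3 rises to a double bond.

What is new in the product? The product `C[C:3](=[O:8])[N:2]([c:5]1ccccc1)c1cc(F)cc(F)c1` is a tertiary amide: O8 is now a carbonyl oxygen on C3, and N2 bears two aryl rings as well as C3.

Electronic energies in the gas phase, barriers from the reactant at its lowest located minimum; both levels on geometries from B3LYP-D3(BJ)/def2-SVP. From B3LYP/def2-SVP to B3LYP-D3(BJ)/def2-SVP this step's barrier goes from 43.5 kcal/mol to 42.5 kcal/mol: by -1.0 kcal/mol. In its class, 102 steps computed alike, the same change comes to -0.3 kcal/mol in the median and to between -1.2 kcal/mol and +0.2 kcal/mol in eight of ten: this step lies inside that span. A small median move, -0.3 kcal/mol: on a next step of this class computed alike allow for 0.9 kcal/mol around the barrier at B3LYP/def2-SVP with the median added: so near the sum came to the barrier at B3LYP-D3(BJ)/def2-SVP in eight of ten or more of these steps. On this step itself 43.5 kcal/mol with the median added gives 43.2 kcal/mol, 0.7 kcal/mol from the 42.5 kcal/mol at B3LYP-D3(BJ)/def2-SVP: within that allowance.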